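`Fc1ccc([C@@H:3]([C:2]#[CH:5])[O:1][CH:8]=[CH2:9])cc1`

The ring of atoms in which the bonds change has six members at the saddle point, running O1, C3, C2, C5, C9, C8 and back to O1, and its atoms can be traced through the reaction as drawn: `Fc1ccc([C@@H:3]([C:2]#[CH:5])[O:1][CH:8]=[CH2:9])cc1>>Fc1ccc([CH:3]=[C:2]=[CH:5][CH2:9][CH:8]=[O:1])cc1`. On the left stands an ether of a propargylic alcohol with a vinyl group on its oxygen: O1 joins C3, the propargylic carbon, to C8, the inner carbon of the vinyl group. On the right stands an aldehyde whose carbon chain ends in an allene. As drawn, from left to right, this step is a propargyl Claisen-type [3,3]-sigmatropic rearrangement to an allene.

Two bonds of the ring are made or broken as drawn. C9-C5 forms, and it joins the methylene end of the vinyl group to the terminal alkyne carbon of the reactant. O1-C3 breaks, and it separates the oxygen from the propargylic carbon. The remaining four bonds of the ring differ in order between the two drawn structures. C8-O1 rises to a double bond, which makes C8 the carbonyl carbon of the aldehyde. C9-C8 drops to a single bond, and C9 becomes the methylene link between the aldehyde carbon and the allene. C3-C2 rises to a double bond. C2-C5 is a triple bond in the reactant and a double bond in the product, and C3, C2 and C5 make up the allene. The drawn structures give the start and the finish of each of these bonds, and that is the whole of what they give.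

The reacting atoms carry few groups. C3 bears a para-fluorophenyl group and one hydrogen, and it is drawn with a defined configuration in the reactant. The fluorine stands on the benzene ring opposite the point where C3 is attached. C2 bears no substituent at either end, C5 bears one hydrogen, C8 bears one hydrogen, and C9 bears two hydrogens. The one group other than hydrogen on any carbon of the six is therefore the aryl group at C3, and it stays on that carbon from reactant to product, where it stands on one end of the allene. Counted from the minimum at the reactant end of the path, the energies are electronic, at B3LYP-D3(BJ)/def2-SVP in the gas phase; how far a bond has come is measured by the share made of its change in Wiberg bond order from end to end of the path. The step has a barrier of 22.8 kcal/mol and a reaction energy of -28.9 kcal/mol. The saddle point in numbers: C9-C5 2.44 Å (bond order 0.23) and O1-C3 1.90 Å (bond order 0.43). At the saddle point the two forming and breaking bonds have come 38% of their way on the mean; its class, 120 steps computed alike, has a median of 38%, with eight of ten from 32% to 41%: this step lies inside that span. Cut in two at their median reaction energy, -24.9 kcal/mol, these steps part so: the more downhill half has its saddle points at a median of 37%, the other half at 40%: in this class the bonds have come less far at the saddle points of the more downhill steps; this step is of the more downhill half. Beside two other classes computed alike, from the most downhill on, each with its median reaction energy and the median of how far the bonds have come at its saddle points: 67 steps of the kind a diimide reduction of an alkyne: -89.5 kcal/mol, 15%; this step's own class, 120 steps: -24.9 kcal/mol, 38%; 44 steps of the kind a loss of carbon dioxide from a 1,3,4-oxathiazol-2-one to a nitrile sulfide: +8.6 kcal/mol, 62%. A next step of this step's class has 6 points to allow for around the class's median: eight of ten or more of its steps keep within that; less far the more downhill that next step is.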